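The bond that has to be made in `C[N+:4](=[CH2:7])[C-:9](C#N)[C:1](CC#N)=[O:5]>>C[N:4]1[CH2:7][O:5][C:1](CC#N)=[C:9]1C#N` is C7-O5, and no bond has to be broken. The step drawn here, read from left to right, is a ring closure of an acyl azomethine ylide to a 4-oxazoline. The reactant carries two formal charges. N4 bears the positive one, holds a methyl group and stands double-bonded to the methylene carbon C7. C9 bears the negative one, holds a cyano group and is joined to N4 and to the carbonyl carbon C1. C1 holds the carbonyl oxygen O5 and a cyanomethyl group. Read along the chain, the atoms run C7, N4, C9, C1, O5, so a bond between the two ends of this chain closes a ring. The drawn product has a five-membered ring and no formal charges. Its ring runs N4, C7, O5, C1, C9 and back to N4. In the same step N4-C7 drops to a single bond, C1-O5 drops to a single bond, and C9-C1 rises to a double bond. N4 keeps its methyl group, C9 keeps its cyano group and C1 keeps its cyanomethyl group.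

The drawing leaves open the heights and the distances along the path. For the numbers that come next, unless something else is named, an energy here is an electronic energy at B3LYP-D3(BJ)/def2-SVP in the gas phase, and a barrier is counted from the minimum at the reactant end of the path. For the bond changes, by bond order is meant the Wiberg bond order in the IAO basis. In the calculation, along the path the bonds change in one stage. The atoms to look at along the path are C7 and O5, the two ends of the chain, and the distance between them is the measure of the new bond. How long is C7-O5 at a point on the climb? 23% into the stretch of the path in which the bonds change, the electronic energy at B3LYP-D3(BJ)/def2-SVP in the gas phase stands at 9.4 kcal/mol above the minimum at the reactant end of the path; C7-O5 is 2.24 Å long (bond order 0.22). Where does the transition state lie? The transition state lies at 50% of the stretch of the path in which the bonds change. What length and bond order does C7-O5 have at that place? 50% into the stretch of the path in which the bonds change, the electronic energy at B3LYP-D3(BJ)/def2-SVP in the gas phase stands at 10.9 kcal/mol above the minimum at the reactant end of the path; C7-O5 is 1.99 Å long (bond order 0.40). How high is the transition state? The calculation gives a 10.9 kcal/mol barrier in electronic energy above the minimum at the reactant end of the path at B3LYP-D3(BJ)/def2-SVP in the gas phase. Beside it stands an 8.6 kcal/mol barrier in electronic energy above the minimum at the reactant end of the path at ωB97M-V/def2-TZVP//B3LYP-D3(BJ)/def2-SVP in the gas phase. How far has the bond change come at the transition state? Judged by how far the bond change has come at the transition state, 37% (under 40% early, over 60% late), the transition state is early; the per cent of the stretch says where it lies on the way, which is another measure. At which place on the stretch does C7-O5 reach the middle of its change? C7-O5 reaches half of its change at 60% of the stretch of the path in which the bonds change. How long is C7-O5 at a point past the transition state? 73% into the stretch of the path in which the bonds change, the electronic energy at B3LYP-D3(BJ)/def2-SVP in the gas phase stands at 8.3 kcal/mol above the minimum at the reactant end of the path; C7-O5 is 1.76 Å long (bond order 0.63). At 73% of that stretch the path is not yet at its end: the energy there lies 8.4 kcal/mol above the minimum at the product end of the path. The calculation finds a reaction energy in electronic energy between the minima at the two ends of the path at B3LYP-D3(BJ)/def2-SVP in the gas phase that comes to -0.1 kcal/mol.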